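`FC(F)(F)O[c:7]1[cH:10]cc[c:1]([O:5][CH2:3][CH:11]=[CH2:8])[cH:2]1>>FC(F)(F)O[C:7]1=[CH:10]C=C[C:1](=[O:5])[C@H:2]1[CH2:8][CH:11]=[CH2:3]`

The drawn reactant is an allyl aryl ether with a trifluoromethoxy group on the benzene ring, meta to the allyloxy group. The drawn product is a cyclohexadienone that carries the allyl group on a ring carbon next to the carbonyl group. One bond forms, C2-C8, and one bond breaks, O5-C3.

The Wiberg bond orders (IAO basis, at B3LYP-D3(BJ)/def2-SVP) of the bonds that change, each at the reactant end of the path, at the transition state and at the product end: C2-C8 0.00, 0.37, 0.94; O5-C3 0.94, 0.29, 0.01; C1-O5 1.07, 1.45, 1.79; C3-C11 1.02, 1.51, 1.96; C2-C1 1.37, 1.17, 0.95; C11-C8 1.97, 1.42, 1.04; C7-C2 1.39, 1.24, 1.01; C10-C7 1.41, 1.53, 1.71.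

O5-C3 joins the ether oxygen to the methylene carbon of the allyl group, and C2-C8 joins a ring carbon to the terminal carbon of the allyl group. In the calculation, among the bonds that form or break the one furthest along at the transition state is O5-C3, which breaks, at 69% of its change in bond order; the one least far along is C2-C8, which forms, at 39%.

Over the bonds that form or break (C2-C8 and O5-C3), and not over those that only change their order, the synchronicity at the transition state comes to 0.72; at 1 all of them would have gone through the same share of their change in bond order.

Six of the labelled atoms form a ring at the transition state, in a chair shape.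

In e, and once more in the order reactant end of the path, transition state, product end, the labelled atoms bear these IAO charges, at B3LYP-D3(BJ)/def2-SVP: C2 -0.24, -0.17, -0.16; C1 0.22, 0.27, 0.35; O5 -0.33, -0.44, -0.41; C3 -0.04, -0.14, -0.28; C11 -0.14, -0.16, -0.11; C8 -0.28, -0.20, -0.22; C10 -0.18, -0.20, -0.22; C7 0.20, 0.19, 0.22.

O5 is the ether oxygen of the reactant and the carbonyl oxygen of the product. C3 is the methylene carbon bound to it in the reactant and the terminal alkene carbon of the allyl group in the product. By the computed charges, on the way to the transition state O5 and C3 have become more negative by 0.11 e and 0.10 e: the two largest such shifts among the labelled atoms.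

Of the whole shift in charge on the labelled atoms about half lies before the transition state.

Reactant end of the path, transition state, product end: in that order, the sum of the Wiberg orders of the changing bonds that end at one atom: O5 (O5-C3 and C1-O5): 2.01, 1.74, 1.80, the transition state's neither the lowest nor the highest of the three by as much as 0.10; C3 (O5-C3 and C3-C11): 1.96, 1.80, 1.97, the transition state's the lowest of the three.

For the transfer of the allyl group from oxygen to the ring carbon the calculation gives a 39.4 kcal/mol barrier in electronic energy above the reactant at its lowest located minimum at ωB97M-V/def2-TZVP//B3LYP-D3(BJ)/def2-SVP in the gas phase.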